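Picture the forecaster's first thought on seeing `C=C(C)CC(C)=C=O`. The forecaster reasoned that this is a ketene closing onto its own tethered alkene. Look at the labelled drawing with me, `C[C:5](C[C:4](C)=[CH2:6])=[C:3]=O`, and at what it becomes, `C[C:5]12C[C:4]1(C)[CH2:6][C:3]2=O`. Which bonds are at stake? C6-C3 forms between the terminal alkene carbon and the central ketene carbon. C5-C4 forms between the other ketene carbon and the inner alkene carbon. The four reacting atoms make a ring of four. C5 and C4 are already joined through one methylene group, so the product carries a three-membered ring fused to a four-membered ketone ring.

How did the reasoning go on from there? The forecaster thought that C3 is the electrophilic site and that C6 would attack it as the nucleophilic end of the alkene. It reasoned that the methyl group on C4 should steady the positive character building there. From this the forecaster expected C6-C3 to be the principal forming bond at the saddle point, with C5-C4 trailing. What of the tether? The forecaster argued that the methylene bridge already keeps C5 and C4 near each other, so that their distance could not stretch very wide at the transition state. One would therefore expect a moderately short C5-C4 contact and a still shorter C6-C3 contact.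

And the barrier? The forecaster reasoned that building two small rings at once should cost energy beyond that of an untethered ketene addition, whatever help the tether might give. As for the look of the saddle point, the forecaster judged that one bond advanced and one partly made, with a product expected not far beneath the top, should mean a central transition state.

Now to the calculation. You start with geometry: the saddle point shows 2.17 Å for C5-C4 and 1.87 Å for C6-C3 at the transition state. At the other end the calculation gives C5-C4 at 1.57 Å at the product end of the path and C6-C3 at 1.55 Å. A word on bookkeeping before you read on: the bond orders are of Wiberg's kind, in the IAO basis and the charges are IAO charges, at B3LYP-D3(BJ)/def2-SVP. How far have the two new bonds come? C6-C3 has made 55% of its change in bond order at the transition state, and C5-C4 has made 23% of its change in bond order. On average the two forming bonds stand at 39% of their change in bond order. Do the charges move on the way up? The calculation gives C4 with a charge of 0.03 e at the reactant end of the path and C3 with a charge of 0.40 e. At the top it gives C4 with a charge of 0.14 e at the transition state and C3 with a charge of 0.33 e. On the course of the reaction, the path runs in one stage.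

Only now do you need energies, and the convention comes with them: what follows is electronic energy at ωB97M-V/def2-TZVP on geometries from B3LYP-D3(BJ)/def2-SVP in the gas phase wherever nothing else is named, with each barrier counted from the minimum at the reactant end of the path. The calculation gives a 25.4 kcal/mol barrier in electronic energy above the minimum at the reactant end of the path at ωB97M-V/def2-TZVP//B3LYP-D3(BJ)/def2-SVP in the gas phase. For the whole step it gives a reaction energy of -2.9 kcal/mol in electronic energy between the minima at the two ends of the path at ωB97M-V/def2-TZVP//B3LYP-D3(BJ)/def2-SVP in the gas phase. At this level the product lies further beneath the top than the forecaster expected.

Take the items one at a time. On the bond of the three-membered ring: the blind forecast of 2.15 Å for C5-C4 at the transition state came out 0.02 Å too short, which counts as a hit. On the bond to the ketene's central carbon: the forecast of 1.95 Å for C6-C3 came out 0.08 Å too long, which counts as a hit. On the height of the climb: the blind forecast of 30.0 kcal/mol for the barrier in electronic energy above the minimum at the reactant end of the path at ωB97M-V/def2-TZVP//B3LYP-D3(BJ)/def2-SVP in the gas phase came out 4.6 kcal/mol too high. On the place of the saddle point along the path: the blind forecast that the transition state would be central does not hold: the saddle point is early.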